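Look at the drawings before you think about any energy. In `C/[N+:4]([CH2-:6])=[CH:7]/[C:2](C)=O` an acetyl group sits on C7, joined through its carbonyl carbon C2, and C7 is double-bonded to the positively charged N4, which also carries a methyl group and the negatively charged methylene end C6. In the other member, `C/[N+:4]([CH2-:6])=[CH:7]/C`, a methyl group takes the place of that acetyl group on C7, and everything else stays as drawn. The alkene `C/[CH:5]=[CH:8]\OC(F)(F)F` is common to both, with a methyl group on C5 and a trifluoromethoxy group on C8. What happens to these atoms? The reaction as drawn for the acetyl member is `C/[N+:4]([CH2-:6])=[CH:7]/[C:2](C)=O.C/[CH:5]=[CH:8]\OC(F)(F)F>>C[N:4]1[CH2:6][C@@H:8](OC(F)(F)F)[C@@H:5](C)[C@H:7]1[C:2](C)=O`. C7-C5 forms and C6-C8 forms, and a ring closes through N4. The changed group stands directly on C7, an atom that gains a bond.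

What would you expect from these structures alone? The forecaster reasoned that this alkene would best be attacked by a dipole whose filled orbital lies high. It reasoned that the methyl member would be just such a dipole and that its barrier should be low. The forecaster argued that the acetyl group would conjugate with the dipole, pull charge onto the carbonyl oxygen and stabilize the reactant. The forecaster thought that this stabilization would be partly surrendered as C7 pyramidalizes toward C5. It expected the methyl member to have the distinctly lower barrier, with the acetyl member above it by a clear gap.

Here the level is ωB97M-V/def2-TZVP//B3LYP-D3(BJ)/def2-SVP in the gas phase, energies are told in electronic energy and a barrier is measured from the separated molecules, save where something else is named. The blind forecast that the methyl member would have the lower barrier holds: the barrier in electronic energy above the separated molecules at ωB97M-V/def2-TZVP//B3LYP-D3(BJ)/def2-SVP in the gas phase for the acetyl member, 7.8 kcal/mol, is higher than that for the methyl member, 2.6 kcal/mol. Turning to the size of the gap, the blind forecast of 4.0 kcal/mol for the gap by which the methyl member would lie below the other, both barriers taken in electronic energy above the separated molecules at ωB97M-V/def2-TZVP//B3LYP-D3(BJ)/def2-SVP in the gas phase, came out 1.2 kcal/mol too small, which counts as a hit. From one member to the other, the barrier in electronic energy above the separated molecules at ωB97M-V/def2-TZVP//B3LYP-D3(BJ)/def2-SVP in the gas phase of the methyl member lies 5.2 kcal/mol below that of the acetyl member.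

Now to the transition states, one bond at a time. The acetyl group stands on C7. The bond to ask about next is C7-C5. C7-C5 at the transition state of the methyl member, 2.44 Å, is shorter than that bond at the transition state of the acetyl member, 2.64 Å. Besides lengths you will want bond orders, and bond orders are Wiberg bond orders in the IAO basis, at B3LYP-D3(BJ)/def2-SVP. How far has C7-C5 come? The share of its change in bond order that C7-C5 has made at the transition state of the acetyl member, 23%, and that at the transition state of the methyl member, 26%, are about the same. And what of C6-C8, at the methylene end of the dipole? C6-C8 at the transition state of the methyl member, 2.47 Å, is longer than that bond at the transition state of the acetyl member, 2.12 Å, and the share of its change in bond order that C6-C8 has made at the transition state of the acetyl member, 41%, is larger than that at the transition state of the methyl member, 24%.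

Now take each member on its own. C6-C8 at the transition state of the acetyl member, 2.12 Å, is shorter than C7-C5, 2.64 Å, and at the transition state of the acetyl member, C6-C8 is further along than C7-C5. C7-C5 at the transition state of the methyl member, 2.44 Å, and C6-C8, 2.47 Å, are about the same, and at the transition state of the methyl member, C7-C5 and C6-C8 are about equally far along. Where on the path does the saddle point stand? The transition state is early in both members. And where does the step end? The reaction energy in electronic energy between the separate, relaxed molecules of the two sides at ωB97M-V/def2-TZVP//B3LYP-D3(BJ)/def2-SVP in the gas phase for the methyl member, -70.8 kcal/mol, is lower than that for the acetyl member, -57.4 kcal/mol.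

Does the barrier go along with the bond lengths at the transition state?

In this pair the lower barrier in electronic energy above the separated molecules at ωB97M-V/def2-TZVP//B3LYP-D3(BJ)/def2-SVP in the gas phase goes with the shorter C7-C5 distance at the transition state.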